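`C[CH:1](C)/[C:4](O)=[N:2]\[C-:3]=[NH2+]`

The C1-H1 bond of the starting molecule is the one bond that the opening step breaks, and it is a natural place to begin reading the structure. The molecule is `CC(C)/C(O)=N\[C-]=[NH2+]`, or, with labels on the atoms that take part, `C[CH:1](C)/[C:4](O)=[N:2]\[C-:3]=[NH2+]`. C1 is a carbon that carries two methyl groups and H1, and its fourth bond is to C4. C4 bears a hydroxyl group and is drawn with a double bond to N2. N2 is joined by a single bond to C3, and C3 is the atom to look at. It carries a formal negative charge, bears no hydrogen, and is double-bonded to a terminal nitrogen that holds two hydrogens and the formal positive charge. The molecule as a whole is neutral. The labelled heavy atoms are linked C1 to C4, C4 to N2 and N2 to C3, with H1 on one terminus of this backbone and a carbon lacking any hydrogen at the other.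

In step 1 C3-H1 forms and C1-H1 breaks. The molecule that results is `CC(C)=C(O)/N=C/N`, with labels `C[C:1](C)=[C:4](O)/[N:2]=[CH:3]/N`. Set beside the reactant, the drawing shows the former H1 on C3 and none on C1. Both formal charges are gone: C3 is a neutral carbon with one hydrogen, and the terminal nitrogen is an ordinary amino group attached by a single bond. The multiple bonds of the backbone have been redrawn as well. C4-C1 rises to a double bond and C4-N2 drops to a single bond. The double bond at C3 is drawn to N2 and not to the amino nitrogen. The hydroxyl group stays on C4 and the two methyl groups on C1.

What does this hydrogen transfer cost? A barrier counts from the molecule before its step, optimised on its own; all energies are electronic energies, without zero-point or thermal corrections, at B3LYP-D3/TZVP in the gas phase. The RGD1 data set reports no path followed from any of these saddle points at a DFT level: it tied each to its reaction by a trained classifier; the energies, at B3LYP-D3/TZVP, are the set's; the bond orders and charges, at B3LYP-D3(BJ)/def2-SVP on its geometries, are ours. For the hydrogen transfer the calculation finds a barrier of 21.7 kcal/mol for step 1. The other direction shows a reverse barrier of 41.8 kcal/mol for step 1. The balance of the two sides is a reaction energy of -20.1 kcal/mol for step 1.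

What the calculations supply for a step are three still pictures: reactant, saddle point, product. How far has each bond to H1 changed in the middle picture? Bond orders are Wiberg bond orders in the IAO basis and charges are IAO charges, at B3LYP-D3(BJ)/def2-SVP on the data set's geometries. The optimised structure has 1.44 Å for C3-H1 and 1.43 Å for C1-H1 at the saddle point of step 1. To these lengths belong a bond order of 0.47 for C3-H1 and a bond order of 0.43 for C1-H1. In the backbone this picture has a bond order of 1.21 for C4-C1 and a bond order of 1.42 for C4-N2.

The second step takes up the product just described as its reactant. An atom keeps its label through the whole chain. Among like atoms of a molecule, which one carries a label on is our convention, no finding.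

In this reactant C1 and C3 are the two termini of the backbone, with C4 and N2 between them. In step 2 C1-C3 forms. The result is `CC1(C)C(O)=NC1N`, with labels `C[C:1]1(C)[CH:3](N)[N:2]=[C:4]1O`. This product contains a four-membered ring. Its members are C1, C3, N2 and C4. C1 is now a ring carbon with four carbon neighbours: the two methyl groups, C4 and C3. C3 carries the former H1, the amino group, N2 and C1. Within the ring, C4-C1 drops to a single bond, C4-N2 rises to a double bond, and C3-N2 drops to a single bond. The one double bond of the ring has the hydroxyl-bearing C4 at one side and N2 at the other.

The ring closure comes with a barrier of 32.6 kcal/mol for step 2. Its balance is a reaction energy of 11.5 kcal/mol for step 2. Opening the ring in the back reaction meets a reverse barrier of 21.1 kcal/mol for step 2. At the saddle point the reacting atoms form a ring of four atoms. Where does the new bond stand there? The structure shows C1-C3 measuring 2.15 Å at the saddle point of step 2, with a bond order of 0.45 for C1-C3. The three ring bonds that change their order have a bond order of 1.21 for C4-C1, a bond order of 1.50 for C4-N2 and a bond order of 1.19 for C3-N2.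

From the first structure to the last, by the labels: C3-H1 and C1-C3 are there at the end and were not at the start; C1-H1 was there at the start and is not at the end.

Are there further saddle points between these three molecules? The two entries are silent on that. With the last structure reached, the energies can be laid on one scale, and what that scale is worth has to be said beforehand. We have joined these steps, which the data set holds as separate entries: one entry's product is the next entry's reactant, and its energies in the two entries agree within 0.05 kcal/mol. The numbers do not say that a molecule would take this road.

How a height on the common scale is made can be shown on the ring closure: the product of step 1 lies 20.1 kcal/mol below the starting molecule; step 2's barrier is 32.6 kcal/mol; so its saddle point lies 12.5 kcal/mol above the starting molecule. Of the two saddle points, the highest point of this chain is the saddle point of step 1, 21.7 kcal/mol above the starting molecule. As for the balance of the whole, this chain ends 8.6 kcal/mol below the starting molecule. On the barriers: step 2 has the largest barrier, 32.6 kcal/mol, which is also the largest rise to any later saddle point: judged by electronic energy, it is the slowest step of this chain. The slowest step of this chain is not its highest point: step 2 has the largest barrier, and the highest point is the saddle point of step 1.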